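I start with the drawing. `C[C:3]1=[N+:7]([O-:4])CCC1` is a five-membered ring. C3 carries a methyl group and is double-bonded to N7, and N7 carries O4 with its negative charge. `C[C:8]([N+](=O)[O-])=[CH2:6]` is the partner. C8 carries a methyl group and a nitro group, and C6 is a bare methylene end, double-bonded to C8.

Two bonds must form, and the ends can pair in two ways. One pairing gives `C[C:3]1=[N+:7]([O-:4])CCC1.C[C:8]([N+](=O)[O-])=[CH2:6]>>C[C@:3]12CCC[N:7]1[O:4][CH2:6][C@:8]2(C)[N+](=O)[O-]`. There C3-C8 forms and O4-C6 forms. The other pairing gives `C[C:3]1=[N+:7]([O-:4])CCC1.C[C:8]([N+](=O)[O-])=[CH2:6]>>C[C@:3]12CCC[N:7]1[O:4][C@:8](C)([N+](=O)[O-])[CH2:6]2`. There C3-C6 forms and O4-C8 forms. Either way, C3-N7 and C6-C8 each drop to a single bond. Each pairing comes in two shapes, exo and endo. I count four paths from the same two molecules: the exo substituted carbon at carbon path, the exo substituted carbon at oxygen path, the endo substituted carbon at carbon path and the endo substituted carbon at oxygen path. In these names the substituted carbon is C8, and it bonds to C3 or to O4.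

What order of barriers would one expect from these structures alone? The forecaster reasoned that the nitro group would polarize the alkene and would make C6 the most electrophilic site. The forecaster reasoned that O4 would be the richest nucleophilic site. The forecaster argued that O4 with C6 and C3 with C8 would be the natural pairing. The forecaster thought that this pairing would join two carbons that each carry a methyl group, and that the reverse pairing would fight the polarization. The forecaster judged that the electronic factor would outweigh the cost of that join. The forecaster reasoned that exo approaches should lie somewhat below endo ones within each pairing. The forecaster expected that the exo substituted carbon at carbon path would have the lowest barrier, its endo partner the next, then the exo substituted carbon at oxygen path, and the endo substituted carbon at oxygen path the highest.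

Now the barriers. Unless the sentence names something else, read every energy as electronic energy at ωB97M-V/def2-TZVP on geometries from B3LYP-D3(BJ)/def2-SVP in the gas phase and every barrier as measured from the separated molecules. The blind forecast that the barriers would rise in the order the exo substituted carbon at carbon path, the endo substituted carbon at carbon path, the exo substituted carbon at oxygen path and the endo substituted carbon at oxygen path does not hold: in rising order of the barrier in electronic energy above the separated molecules at ωB97M-V/def2-TZVP//B3LYP-D3(BJ)/def2-SVP in the gas phase: the endo substituted carbon at carbon path, 3.2 kcal/mol; the endo substituted carbon at oxygen path, 7.2 kcal/mol, and the exo substituted carbon at carbon path, 7.3 kcal/mol, about the same; the exo substituted carbon at oxygen path, 10.7 kcal/mol. The four paths span a range of 7.5 kcal/mol between the lowest and the highest value of the barrier in electronic energy above the separated molecules at ωB97M-V/def2-TZVP//B3LYP-D3(BJ)/def2-SVP in the gas phase in the series.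

Next I look inside the transition states. The charges are IAO charges and the bond orders are of Wiberg's kind, in the IAO basis, at B3LYP-D3(BJ)/def2-SVP. I take the exo substituted carbon at carbon path. C3-C8 stands at 26% of its change in bond order at the transition state of the exo substituted carbon at carbon path, and O4-C6 stands at 63% of its change in bond order. The transition state of the exo substituted carbon at carbon path is central. The two alkene carbons carry a charge of -0.08 e on C8 at the transition state of the exo substituted carbon at carbon path and a charge of -0.13 e on C6.

Now the exo substituted carbon at oxygen path, with its other pair of new bonds. C3-C6 stands at 50% of its change in bond order at the transition state of the exo substituted carbon at oxygen path, and O4-C8 stands at 29% of its change in bond order. The transition state of the exo substituted carbon at oxygen path is early. The two alkene carbons carry a charge of -0.31 e on C6 at the transition state of the exo substituted carbon at oxygen path and a charge of 0.09 e on C8.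

Next comes the endo substituted carbon at carbon path. C3-C8 stands at 22% of its change in bond order at the transition state of the endo substituted carbon at carbon path, and O4-C6 stands at 69% of its change in bond order. The transition state of the endo substituted carbon at carbon path is central.

Then I take the endo substituted carbon at oxygen path. C3-C6 stands at 51% of its change in bond order at the transition state of the endo substituted carbon at oxygen path, and O4-C8 stands at 27% of its change in bond order. The transition state of the endo substituted carbon at oxygen path is early.

Now the two paths that share the endo shape. The endo substituted carbon at carbon path is favoured over the endo substituted carbon at oxygen path, of the paths computed: the barrier in electronic energy above the separated molecules at ωB97M-V/def2-TZVP//B3LYP-D3(BJ)/def2-SVP in the gas phase of the endo substituted carbon at carbon path lies 4.0 kcal/mol below that of the endo substituted carbon at oxygen path. The two carbon at carbon paths come next. The barrier in electronic energy above the separated molecules at ωB97M-V/def2-TZVP//B3LYP-D3(BJ)/def2-SVP in the gas phase of the endo substituted carbon at carbon path lies 4.1 kcal/mol below that of the exo substituted carbon at carbon path.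

I turn to the charge on C3. In rising order of the charge on C3 at the transition state: the endo substituted carbon at oxygen path, 0.12 e, and the exo substituted carbon at oxygen path, 0.12 e, about the same; the endo substituted carbon at carbon path, 0.17 e, and the exo substituted carbon at carbon path, 0.17 e, about the same. Does the charge on C3 go along with the barrier here?

Among the four paths, in every pair that differs in both, the lower barrier in electronic energy above the separated molecules at ωB97M-V/def2-TZVP//B3LYP-D3(BJ)/def2-SVP in the gas phase goes with the more positive charge on C3 at the transition state; in two further pairs the barrier differs though that charge does not.

Now O4. In rising order of the charge on O4 at the transition state: the endo substituted carbon at oxygen path, -0.39 e, and the exo substituted carbon at oxygen path, -0.39 e, about the same; the exo substituted carbon at carbon path, -0.35 e, and the endo substituted carbon at carbon path, -0.34 e, about the same. Does the charge on O4 go along with the barrier here?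

Among the four paths, in every pair that differs in both, the lower barrier in electronic energy above the separated molecules at ωB97M-V/def2-TZVP//B3LYP-D3(BJ)/def2-SVP in the gas phase goes with the less negative charge on O4 at the transition state; in two further pairs the barrier differs though that charge does not.

Now the reaction energies. In rising order of the reaction energy in electronic energy between the separate, relaxed molecules of the two sides at ωB97M-V/def2-TZVP//B3LYP-D3(BJ)/def2-SVP in the gas phase: the exo substituted carbon at oxygen path, -35.2 kcal/mol, and the endo substituted carbon at oxygen path, -34.5 kcal/mol, about the same; the endo substituted carbon at carbon path, -27.5 kcal/mol, and the exo substituted carbon at carbon path, -27.0 kcal/mol, about the same. Does the reaction energy go along with the barrier here?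

Among the four paths, in every pair that differs in both, the lower barrier in electronic energy above the separated molecules at ωB97M-V/def2-TZVP//B3LYP-D3(BJ)/def2-SVP in the gas phase goes with the higher reaction energy between the separate, relaxed molecules of the two sides; in two further pairs the barrier differs though the reaction energy does not.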